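Start with the six-membered ring of `CC(=O)[C:5]1=[CH:6]C(=O)C=CC1=O`. It holds two ring carbonyl groups opposite each other and two carbon-carbon double bonds. C5 bears an acetyl group and stands next to one ring carbonyl, while C6 bears a hydrogen and stands next to the other. The second double bond is labelled in `CC(=O)C1=CC(=O)[CH:8]=[CH:9]C1=O`. Both C8 and C9 bear a hydrogen: C8 stands next to the carbonyl that also joins C6, and C9 next to the carbonyl that also joins C5. The partner `[N-:4]=[N+:10]=[O:3]` is a chain of three atoms, with a formal negative charge on N4, a formal positive charge on N10, and O3 at the far end.

Which bonds can form? Each path joins O3 and N4 to the two carbons of one ring double bond, and each product holds a new ring of five atoms. Path 2 forms O3-C6 and N4-C5, giving `CC(=O)[C@:5]12[N:4]=[N:10][O:3][C@H:6]1C(=O)C=CC2=O`. Path 3 forms O3-C8 and N4-C9, giving `CC(=O)C1=CC(=O)[C@H:8]2[O:3][N:10]=[N:4][C@H:9]2C1=O`. Path 4 forms O3-C9 and N4-C8, giving `CC(=O)C1=CC(=O)[C@H:8]2[N:4]=[N:10][O:3][C@H:9]2C1=O`. Path 1 forms O3-C5 and N4-C6, giving `CC(=O)[C@@:5]12[O:3][N:10]=[N:4][C@@H:6]1C(=O)C=CC2=O`. C5-C6 drops to a single bond in paths 1 and 2, C8-C9 drops to a single bond in paths 3 and 4, and N10-O3 drops to a single bond in every path.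

What would one expect from these structures alone? The forecaster reasoned that N4 would attack the most electron-poor carbon. It argued that C6 was that carbon, given the acetyl group on C5 and, mistakenly, the ring carbonyl beside C6; the ring carbonyl that makes C6 electrophilic is the one beside C5. The forecaster expected that path 1 would have the lowest barrier, since it would put N4 on C6. The forecaster judged that path 2 would have the highest barrier, since it would force N4 onto the substituted C5 and would be electronically mismatched. The forecaster thought that the C8-C9 double bond would be less activated, and paths 3 and 4 should fall between the other two. The forecaster expected that path 4 would sit slightly below path 3, on the probably mistaken premise that the carbonyl beside C9 would be partly deactivated by the acetyl group; acetyl is an electron acceptor, and such deactivation would in any case make C8 less electrophilic, not more.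

What follows is electronic energy at ωB97M-V/def2-TZVP on geometries from B3LYP-D3(BJ)/def2-SVP in the gas phase wherever nothing else is named, with each barrier counted from the separated molecules. The blind forecast that the barriers would rise in the order path 1, path 4, path 3 and path 2 does not hold: in rising order of the barrier in electronic energy above the separated molecules at ωB97M-V/def2-TZVP//B3LYP-D3(BJ)/def2-SVP in the gas phase: path 2, 27.9 kcal/mol; path 1, 29.3 kcal/mol, and path 3, 29.6 kcal/mol, and path 4, 29.6 kcal/mol, about the same.

How do the two paths on C5-C6 compare? Path 2 is favoured over path 1, of the paths computed. In the calculation, the barrier in electronic energy above the separated molecules at ωB97M-V/def2-TZVP//B3LYP-D3(BJ)/def2-SVP in the gas phase of path 1 lies 1.4 kcal/mol above that of path 2.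

How far have the new bonds come at each saddle point? By bond order is meant the Wiberg bond order in the IAO basis, by charge the IAO charge, at B3LYP-D3(BJ)/def2-SVP. The transition state is central in all four paths.

Take path 2 to begin with. O3-C6 stands at 49% of its change in bond order at the transition state of path 2, and N4-C5 stands at 46% of its change in bond order. At the transition state of path 2, O3-C6 and N4-C5 are about equally far along. The two ring carbons there carry a charge of -0.06 e on C6 at the transition state of path 2 and a charge of -0.09 e on C5.

Path 3 works on the other double bond. O3-C8 stands at 42% of its change in bond order at the transition state of path 3, and N4-C9 stands at 51% of its change in bond order. Its ring carbons carry a charge of -0.10 e on C8 and a charge of -0.16 e on C9.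

Path 4 uses the same two carbons with the partner turned round. O3-C9 stands at 42% of its change in bond order at the transition state of path 4, and N4-C8 stands at 51% of its change in bond order. Here the ring carbons carry a charge of -0.10 e on C9 and a charge of -0.16 e on C8.

Path 1 comes back to the acetyl-bearing double bond. O3-C5 stands at 35% of its change in bond order at the transition state of path 1, and N4-C6 stands at 54% of its change in bond order. At the transition state of path 1, O3-C5 is less advanced than N4-C6. The ring carbons carry a charge of -0.03 e on C5 at the transition state of path 1 and a charge of -0.13 e on C6.

What does each ring closure give back once the products have relaxed? Path 2 shows a reaction energy of -1.9 kcal/mol in electronic energy between the separate, relaxed molecules of the two sides at ωB97M-V/def2-TZVP//B3LYP-D3(BJ)/def2-SVP in the gas phase on path 2. Path 3 shows a reaction energy of -1.2 kcal/mol in electronic energy between the separate, relaxed molecules of the two sides at ωB97M-V/def2-TZVP//B3LYP-D3(BJ)/def2-SVP in the gas phase on path 3. Path 4 shows a reaction energy of -1.5 kcal/mol in electronic energy between the separate, relaxed molecules of the two sides at ωB97M-V/def2-TZVP//B3LYP-D3(BJ)/def2-SVP in the gas phase on path 4. Path 1 shows a reaction energy of -2.8 kcal/mol in electronic energy between the separate, relaxed molecules of the two sides at ωB97M-V/def2-TZVP//B3LYP-D3(BJ)/def2-SVP in the gas phase on path 1.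

The same four saddle points can also be read on a second energy scale. Path 2 has a 24.6 kcal/mol barrier in electronic energy above the separated molecules at B3LYP-D3(BJ)/def2-SVP in the gas phase on path 2. Path 3 has a 26.0 kcal/mol barrier in electronic energy above the separated molecules at B3LYP-D3(BJ)/def2-SVP in the gas phase on path 3. Path 4 has a 26.1 kcal/mol barrier in electronic energy above the separated molecules at B3LYP-D3(BJ)/def2-SVP in the gas phase on path 4. Path 1 has a 24.8 kcal/mol barrier in electronic energy above the separated molecules at B3LYP-D3(BJ)/def2-SVP in the gas phase on path 1.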